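Look at `[CH2:2]=[CH:6][O:7][CH2:4]/[CH:5]=[CH:1]/c1ccccn1` the way the forecaster did, with nothing but the drawing. The forecaster thought at once of a single pericyclic motion of an allyl vinyl ether toward an unsaturated aldehyde. You can trace the reacting atoms yourself: C1, C5, C4, O7, C6 and C2. In the drawn structures C2-C1 forms and O7-C4 breaks. C6-O7 rises to a double bond, and C4-C5 rises to a double bond as well. C2-C6 drops to a single bond, and C5-C1 drops to a single bond too. The product is `[CH2:4]=[CH:5][C@@H:1]([CH2:2][CH:6]=[O:7])c1ccccn1`, and the pyridyl ring stands on C1 on both sides.

What did the forecaster make of the boat arrangement? It reasoned that the two fragments would be eclipsed and would overlap poorly, so the barrier should sit above that of a chair. The forecaster argued that the pyridyl ring would give up its conjugation with the neighbouring double bond as C1 turns tetrahedral, and that this should push the barrier up. It thought that the same ring could steady partial radical or cationic character at C1, which should compensate in part. And the lengths? The forecaster expected the oxygen to let its bond to the allyl carbon stretch while the new carbon-carbon contact would still be long. The forecaster reasoned that a strong carbonyl group would replace a carbon-oxygen single bond, so the step should release energy. From this it concluded that the saddle point would be neither reactant-like nor product-like.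

Now turn to the optimised saddle point, where the reacting atoms form a ring of six atoms in the boat shape. Where does the new bond stand? The geometry has a C2-C1 distance of 2.45 Å at the transition state, against a C2-C1 distance of 1.54 Å at the product end of the path. On that contact, the blind forecast of 2.30 Å for C2-C1 at the transition state is 0.15 Å shorter than the calculated value and counts as a hit. And the bond to oxygen? It starts from an O7-C4 distance of 1.42 Å at the reactant end of the path and the saddle point shows an O7-C4 distance of 2.04 Å at the transition state. The forecast of 1.95 Å for O7-C4 is 0.09 Å shorter than the calculated value and counts as a hit.

How far has each bond come? A convention before you read on: by bond order is meant the Wiberg bond order in the IAO basis, by charge the IAO charge, at B3LYP-D3(BJ)/def2-SVP. By that count C2-C1 has made 27% of its change in bond order at the transition state, while O7-C4 has made 64% of its change in bond order. The calculation adds that the two forming and breaking bonds have made 46% of their change in bond order on average. As for where the saddle point lies along the way, the blind forecast that the transition state would be central holds: the saddle point is central.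

That leaves the height, and you need a second convention: energies are given in electronic energy at ωB97M-V/def2-TZVP//B3LYP-D3(BJ)/def2-SVP in the gas phase, unless something else is named, and a barrier is counted from the reactant at its lowest located minimum. How does the step end? The two sides are separated by a reaction energy of -12.5 kcal/mol in electronic energy between the separate, relaxed molecules of the two sides at ωB97M-V/def2-TZVP//B3LYP-D3(BJ)/def2-SVP in the gas phase. The geometry's own functional yields a barrier of 33.0 kcal/mol in electronic energy above the reactant at its lowest located minimum at B3LYP-D3(BJ)/def2-SVP in the gas phase. What does the reference functional say for the same climb? It comes out as a barrier of 39.2 kcal/mol in electronic energy above the reactant at its lowest located minimum at ωB97M-V/def2-TZVP//B3LYP-D3(BJ)/def2-SVP in the gas phase. For this height, the blind forecast of 32.0 kcal/mol for the barrier in electronic energy above the reactant at its lowest located minimum at ωB97M-V/def2-TZVP//B3LYP-D3(BJ)/def2-SVP in the gas phase lies 7.2 kcal/mol under the calculated value.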